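Which bonds have to be made and broken in `N#C[C:8]#[N+:4][O-:5].O=C/[CH:2]=[CH:3]/c1ccco1>>N#C[C:8]1=[N:4][O:5][C@H:3](c2ccco2)[C@H:2]1C=O`? C8-C2 forms and O5-C3 forms. C8-N4 drops to a double bond and C2-C3 drops to a single bond. No bond breaks outright, and neither partner sheds an atom: everything drawn on the left reappears in the one product on the right.

What are the two partners? The first, `N#C[C:8]#[N+:4][O-:5]`, is a nitrile oxide. Its reacting part is the chain C8, N4, O5, with a triple bond between C8 and N4, a formal positive charge on N4 and a formal negative charge on O5. C8 also carries a cyano group. The second, `O=C/[CH:2]=[CH:3]/c1ccco1`, is an alkene with a double bond between C2 and C3. C2 carries a formyl group and C3 carries a furan ring, and the two groups are drawn trans across that double bond.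

Which end of one partner meets which end of the other? As drawn, C8 joins C2, the carbon with the formyl group, and O5 joins C3, the carbon with the furan ring.

What comes out? The product is `N#C[C:8]1=[N:4][O:5][C@H:3](c2ccco2)[C@H:2]1C=O`. It holds a ring of five atoms, running C8, N4, O5, C3, C2 and back to C8, with a double bond between C8 and N4. The formal charges are gone. The cyano group stays on C8, the formyl group on C2 and the furan ring on C3, and C2 and C3 are now drawn as stereocentres.

What does the transition state look like? All of these changes fall in the same step. In its transition state the formyl C=O is s-cis to the C2-C3 double bond, and there the reacting atoms form a ring of five atoms.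

No structure was relaxed in a solvent: each number there rests on single points at the gas-phase geometries and is set against the gas phase; energies are electronic, at B3LYP-D3(BJ)/def2-SVP, the barrier counted from the complex of the two partners; 0.5 kcal/mol or less counts as about the same. The calculation finds a barrier of 15.6 kcal/mol in the gas phase.

In the conductor-like model acetonitrile lowers the barrier by 1.9 kcal/mol and toluene lowers it by 1.0 kcal/mol.

In SMD acetonitrile lowers the barrier by 2.0 kcal/mol and toluene lowers it by 0.5 kcal/mol: the second counts as about the same as in the gas phase.

Which of the two continuum models is used, the conductor-like one or SMD, moves the barrier by no more than 0.5 kcal/mol for either solvent.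

By charge is meant the IAO charge. The labelled atoms are C8, N4 and O5 of the nitrile oxide and C2 and C3 of the alkene: C8-C2 and O5-C3 form between them, C8-N4 drops to a double bond, C2-C3 drops to a single bond, and N4-O5 is drawn single on both sides. Signs aside, the labelled atoms bear 0.18 e less charge at the transition state than at the reactant end of the path. Of every 100 steps computed alike whose labelled atoms bear over 0.10 e less charge, signs aside, at the transition state, acetonitrile in the conductor-like model lowers the barrier in 30, leaves it about the same in 35 and raises it in 35: this step is one of the 30 with the lower barrier; in SMD acetonitrile lowers this step's barrier.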